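Student: When someone quotes the barrier of this rearrangement, which number do they mean?

Tutor: Let us look at the molecule before any number. In `CC[C@H:4]([C:1]#[CH:3])[O:6][CH:2]=[CH2:9]` the carbon C4 carries an ethyl group, the ethynyl group made of C1 and C3, and the ether oxygen O6. On the other side of O6 sits a vinyl group, C2 and its terminal carbon C9. C3 is the free end of the triple bond. To reach `CC[CH:4]=[C:1]=[CH:3][CH2:9][CH:2]=[O:6]`, C9-C3 forms and O6-C4 breaks. C2-O6 rises to a double bond, C4-C1 rises to a double bond, C9-C2 drops to a single bond, and the triple bond C1-C3 is left as a double bond of the allene. At the transition state the reacting atoms form a ring of six atoms.

A forecaster who saw only the structures expected the alkyne to make the step somewhat harder, because the linear unit would have to bend toward the allene. The forecaster reasoned that the ethyl group on C4 should ease the loss of the carbon-oxygen bond a little. For the reaction energy, the forecaster argued that the new carbonyl group should pay well, and it reasoned that the cumulated allene would take some of that back.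

Now a convention is needed: energies are given in electronic energy at ωB97M-V/def2-TZVP//B3LYP-D3(BJ)/def2-SVP in the gas phase, unless something else is named, and a barrier is counted from the reactant at its lowest located minimum. In that convention the calculation gives a 31.1 kcal/mol barrier in electronic energy above the reactant at its lowest located minimum at ωB97M-V/def2-TZVP//B3LYP-D3(BJ)/def2-SVP in the gas phase. On the height of the saddle point, the blind forecast of 28.0 kcal/mol for the barrier in electronic energy above the reactant at its lowest located minimum at ωB97M-V/def2-TZVP//B3LYP-D3(BJ)/def2-SVP in the gas phase lies 3.1 kcal/mol under the calculated value. The blind forecast of -20.0 kcal/mol for the reaction energy in electronic energy between the separate, relaxed molecules of the two sides at ωB97M-V/def2-TZVP//B3LYP-D3(BJ)/def2-SVP in the gas phase lies 0.1 kcal/mol under the calculated value and counts as a hit.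

Next, the kind of energy can be changed, one correction at a time. With the vibrations in their ground state, going from electronic energy to electronic energy with zero-point energy at B3LYP-D3(BJ)/def2-SVP in the gas phase lowers the barrier, counted from the reactant at its lowest located minimum, by 1.6 kcal/mol. One kind further, going from electronic energy to enthalpy at B3LYP-D3(BJ)/def2-SVP in the gas phase lowers the barrier, counted from the reactant at its lowest located minimum, by 1.9 kcal/mol. For the free energy the computed result is a 30.0 kcal/mol barrier in free energy (harmonic, 1 atm) above the reactant at its lowest located minimum at ωB97M-V/def2-TZVP//B3LYP-D3(BJ)/def2-SVP in the gas phase. Treating the soft vibrations differently leaves a 30.0 kcal/mol barrier in free energy (low modes after Grimme, 1 atm) above the reactant at its lowest located minimum at ωB97M-V/def2-TZVP//B3LYP-D3(BJ)/def2-SVP in the gas phase. The standard state of a free energy for dissolved species is a fixed reference concentration of each species, used in place of a reference pressure of a gas. In that standard state one finds a 30.0 kcal/mol barrier in free energy (low modes after Grimme, 1 M) above the reactant at its lowest located minimum at ωB97M-V/def2-TZVP//B3LYP-D3(BJ)/def2-SVP in the gas phase.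

Finally, the starting point of the count can be moved to the minimum that the path itself runs into, which yields a 29.7 kcal/mol barrier in electronic energy above the minimum at the reactant end of the path at ωB97M-V/def2-TZVP//B3LYP-D3(BJ)/def2-SVP in the gas phase.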